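Look at what sits at the reacting atoms in this drawing: `Brc1ccc(-c2ccc[c:8]([N:1]=[N+:6]=[N-:7])[n:9]2)cc1>>Brc1ccc(-c2ccc[c:8]3[n:1][n:6][n:7][n:9]23)cc1`. The step drawn here, read from left to right, is an azide-tetrazole ring closure. On the left you have one molecule, a pyridine ring with two substituents. What sits on C8? An azide group, a chain of three nitrogens joined to the ring through N1, with N6 in the middle carrying a formal plus charge and N7 at the free end carrying a formal minus charge. What sits next to C8? The ring nitrogen N9, bonded to C8 on one side and, on the other, to a ring carbon that bears a phenyl ring with bromine at the position opposite the link. On the right you again have one molecule, made of the same atoms and drawn with no formal charges. It is a bicycle: a five-membered ring fused to a six-membered ring, with the bromophenyl group on the six-membered ring. Which bond is new? N9-N7 forms, joining the free end of the azide chain to the ring nitrogen. The new ring runs through C8, N1, N6, N7 and N9, and it shares the edge C8-N9 with the pyridine ring. Which bonds are gone? As drawn, none: no two bonded atoms on the left are parted on the right. And what of C8-N1, a single bond on the left? With the double bonds written out on the right, C8-N1 gains double-bond character. N9, bonded to two neighbours on the left, has three on the right. Both levels are run on one set of geometries, from B3LYP-D3(BJ)/def2-SVP; each reaction energy is taken between the reactant and the product, each at its lowest located minimum; electronic energies in the gas phase are used throughout. From B3LYP/def2-SVP to B3LYP-D3(BJ)/def2-SVP this step's reaction energy goes from 4.6 kcal/mol to 3.4 kcal/mol: a shift of -1.2 kcal/mol. In this class, with 401 steps counted, the median shift is -0.8 kcal/mol and eight of ten fall between -1.2 kcal/mol and -0.3 kcal/mol; this step is among those counted and lies at the lower end of that span. As to a further step of the class, the estimate of the reaction energy at B3LYP-D3(BJ)/def2-SVP is the value at B3LYP/def2-SVP less 0.8 kcal/mol, allowing 0.5 kcal/mol, that span's farthest reach from its median; it is the shift's spread that the margin measures: how near either level comes to the true value is another matter. Applied to this step, the rule turns 4.6 kcal/mol into 3.8 kcal/mol (less 0.8 kcal/mol), against 3.4 kcal/mol at B3LYP-D3(BJ)/def2-SVP, a gap of 0.4 kcal/mol, inside the margin. This step's reaction energy is better taken from ωB97M-V/def2-TZVP, which on the same geometries gives -2.5 kcal/mol. In electronic energy the step is therefore downhill, not uphill.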